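The methoxymethyl member: `COC[C:6](=[CH2:1])[CH2:3][O:8][C:5](SC)=[S:4]>>COC[C:6]([CH2:1][S:4][C:5](SC)=[O:8])=[CH2:3]`. The cyclopropyl member: `CS[C:5]([O:8][CH2:3][C:6](C1CC1)=[CH2:1])=[S:4]>>CS[C:5](=[O:8])[S:4][CH2:1][C:6](C1CC1)=[CH2:3]`. Each of the two reactions drawn here, read from left to right, is a [3,3] rearrangement of an O-allylic thiono compound to the S-allylic thiolo compound, drawn as one step.

One group separates the two structures: the substituent on C6 is a methoxymethyl group in the methoxymethyl member and a cyclopropyl group in the cyclopropyl member. The rest of each reactant is the same. C5 carries a methylsulfanyl group, a double bond to S4 and a single bond to O8. O8 is joined to the methylene carbon C3, C3 is joined to C6, and C6 is double-bonded to the terminal methylene carbon C1. In both reactions, the new bond S4-C1 forms and O8-C3 breaks. In the same step, C5-O8 rises to a double bond and S4-C5 drops to a single bond. C3-C6 rises to a double bond and C6-C1 drops to a single bond. The varied group is bonded directly to C6, the middle carbon of the allylic unit. C6 is one of the reacting atoms; it keeps its three neighbours, and its bond to the varied group neither forms nor breaks. In each product, C5 bears a double bond to O8 and single bonds to S4 and the methylsulfanyl sulfur, S4 is attached to C1, and C3 is the terminal methylene carbon.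

Both members' barriers are counted from the reactant at its lowest located minimum; the geometries come from the gas phase for both media; all barriers here are electronic energies from one level, B3LYP-D3(BJ)/def2-SVP; two barriers that lie 1.0 kcal/mol or less apart count as too close to call. The members are compared by their boat transition states, and the chair ones are left out. In the gas phase the calculation gives 26.7 kcal/mol for the methoxymethyl member and 25.9 kcal/mol for the cyclopropyl member; at 0.8 kcal/mol apart the two are too close to call. In a conductor-like polarizable continuum model of acetonitrile, the methoxymethyl member has a barrier of 25.1 kcal/mol and the cyclopropyl member one of 24.0 kcal/mol: the cyclopropyl member has the lower one, by 1.1 kcal/mol. The barriers move by -1.6 kcal/mol for the methoxymethyl member and by -1.9 kcal/mol for the cyclopropyl member between the gas phase and the conductor-like model of acetonitrile; taken as the cyclopropyl member's barrier less the methoxymethyl member's, the gap is -0.8 kcal/mol in the gas phase and -1.1 kcal/mol in the conductor-like model of acetonitrile, a move of 0.3 kcal/mol. With 143 pairs of 121 reactions of this class counted, the same change of medium moves a barrier by 1.6 kcal/mol in the median and a pair's gap by 0.5 kcal/mol, sizes without sign; eight of ten gaps move by 1.3 kcal/mol or less; where the gap is called in the gas phase, in 79 pairs, the order holds in the conductor-like model of acetonitrile in 53, turns in none and is too close to call in 26; this pair is one of those counted. If a further pair of this class is in question, the gap in the conductor-like model of acetonitrile is estimated as the gap in the gas phase, plus or minus 1.3 kcal/mol in eight cases of ten; a barrier by itself moves by 1.6 kcal/mol in the median, at least twice as far as a gap (0.5 kcal/mol); none of these numbers says how accurate the continuum model is. With 0.3 kcal/mol, the move of this pair's gap lies within the 1.3 kcal/mol that eight of ten keep; and an order that cannot be called in the gas phase is called in the conductor-like model of acetonitrile: the lower barrier is the cyclopropyl member's.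

How often such an estimate holds was counted on some computed cases of the class; for further cases it may hold less often.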